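What barrier does the calculation give for the step `[H]/[N:7]=[C:2](\N)[CH:1]1C(=C)[CH:6]1[OH:9]>>C=C([CH:6]=[O:9])[CH:1]=[C:2](N)[NH2:7]`, and where does this step stand among the steps of its class? The reactant `[H]/[N:7]=[C:2](\N)[CH:1]1C(=C)[CH:6]1[OH:9]` is a methylenecyclopropane: C1, C6 and an unlabelled carbon make up a three-membered ring, and the unlabelled carbon bears a methylene group through a double bond. A hydroxy group sits on C6, with H9 on O9. On C1 sits the carbon C2, which holds an amino group and a double bond to the imine nitrogen N7, and N7 bears one hydrogen. C1 and C6 each bear one hydrogen as well. The steps of its class are taken from two public data sets and computed anew: those in which the same pattern of bonds between the same elements forms, breaks and changes in order.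

The atoms that react are H9, O9, C6, C1, C2 and N7, and in the reactant they are linked as a chain in that order, from H9 on O9 through to N7 on C2. At the saddle point the reacting atoms form a ring of six atoms. H9 passes from oxygen to nitrogen: O9-H9 breaks and N7-H9 forms. C6-C1 breaks as well, and the three-membered ring is lost. C6-O9 rises to a double bond, C2-C1 rises to a double bond, and C2-N7 drops to a single bond. The product `C=C([CH:6]=[O:9])[CH:1]=[C:2](N)[NH2:7]` is an open chain with an aldehyde group at C6, a new carbon-carbon double bond at C1, and a second amino group at C2, where N7 now bears two hydrogens. The unlabelled carbon keeps its methylene group and links C6 to C1.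

On geometries from B3LYP-D3(BJ)/def2-SVP throughout: electronic energies in the gas phase, with barriers from the minimum at the reactant end of the path. This step's barrier reads 10.2 kcal/mol at M06-2X/def2-TZVP and 10.0 kcal/mol at ωB97M-V/def2-TZVP, a move by -0.2 kcal/mol. Among the 31 steps of its class computed alike the median move is +0.5 kcal/mol; between -0.1 kcal/mol and +1.4 kcal/mol lie eight of ten: this step lies under the lower end of that span. The class's median move, +0.5 kcal/mol, is small: what counts on a next step of this class computed alike is the allowance: the barrier at M06-2X/def2-TZVP with the median added came within 0.9 kcal/mol of the barrier at ωB97M-V/def2-TZVP in eight of ten or more of these steps. For this step the sum is 10.7 kcal/mol and the barrier at ωB97M-V/def2-TZVP 10.0 kcal/mol: 0.7 kcal/mol apart, within the allowance; that allowance is the span's longer side: a step can lie beyond the nearer end of the span and within the allowance; with nothing added the two barriers lie 0.2 kcal/mol apart; this step is itself among the 31 steps counted.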